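Both reactants, `O=[C:4]1[CH2:1][C@@:9](c2ccccc2)(c2ccc(Br)cc2)[O:5]1` and `O=[C:4]1[CH2:1][C@:9](c2ccccc2)(c2ccccc2F)[O:5]1`, are four-membered lactone rings. C4 is the carbonyl carbon, C1 a methylene, O5 the ring oxygen, and C9 the ring carbon that bears two aryl groups. One of those groups is a plain phenyl ring in both members. The other is the one change: a 4-bromophenyl group in one member and a 2-fluorophenyl group in the other. The varied group sits directly on C9, a reacting atom. The bromine stands on the ring carbon opposite the one joined to C9. The fluorine stands on the ring carbon next to the one joined to C9. For the 4-bromophenyl member the whole change is written `O=[C:4]1[CH2:1][C@@:9](c2ccccc2)(c2ccc(Br)cc2)[O:5]1>>O=[C:4]=[O:5].Brc1ccc([C:9](c2ccccc2)=[CH2:1])cc1`. C1-C4 and C9-O5 break. C1-C9 rises to a double bond in the alkene, and O5-C4 rises to a double bond in carbon dioxide.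

The forecaster pictured a transition state with positive charge on C9 spread into the two aryl rings. It reasoned that a ring able to support that charge would bring the barrier down. A para bromine was thought to destabilise such a cation slightly. An ortho fluorine would pull electrons harder from its closer position and would twist its ring away from full conjugation with C9. The forecaster concluded that the 4-bromophenyl member would have the lower barrier, and it guessed a figure for the gap.

The level is ωB97M-V/def2-TZVP//B3LYP-D3(BJ)/def2-SVP in the gas phase and the energies are given in electronic energy, unless something else is named; a barrier is counted from the reactant at its lowest located minimum. The blind forecast that the 4-bromophenyl member would have the lower barrier holds: the barrier in electronic energy above the reactant at its lowest located minimum at ωB97M-V/def2-TZVP//B3LYP-D3(BJ)/def2-SVP in the gas phase for the 4-bromophenyl member, 34.8 kcal/mol, is lower than that for the 2-fluorophenyl member, 36.8 kcal/mol. On the size of the difference, the blind forecast of 1.5 kcal/mol for the gap by which the 4-bromophenyl member would lie below the other, both barriers taken in electronic energy above the reactant at its lowest located minimum at ωB97M-V/def2-TZVP//B3LYP-D3(BJ)/def2-SVP in the gas phase, came out 0.5 kcal/mol too small, which counts as a hit. Between the two members, the barrier in electronic energy above the reactant at its lowest located minimum at ωB97M-V/def2-TZVP//B3LYP-D3(BJ)/def2-SVP in the gas phase of the 4-bromophenyl member lies 2.0 kcal/mol below that of the 2-fluorophenyl member.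

Next come the transition states, one member at a time. Bond orders are Wiberg bond orders in the IAO basis, at B3LYP-D3(BJ)/def2-SVP. The change sits on C9, and the bond to ask about there is C9-O5, then C1-C4. At the transition state of the 4-bromophenyl member, C1-C4 is less advanced than C9-O5. At the transition state of the 2-fluorophenyl member, C1-C4 is less advanced than C9-O5. Side by side, the two members are about the same in the C1-C4 distance, the C9-O5 distance, the share of its change in bond order that C1-C4 has made and the share of its change in bond order that C9-O5 has made, all at the transition state. Along the path, the transition state is central in both members.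

The step ends in carbon dioxide, `O=C=O`, and the alkene, `C=C(c1ccccc1)c1ccc(Br)cc1` or `C=C(c1ccccc1)c1ccccc1F`. For that end of the step, the reaction energy in electronic energy between the separate, relaxed molecules of the two sides at ωB97M-V/def2-TZVP//B3LYP-D3(BJ)/def2-SVP in the gas phase for the 2-fluorophenyl member, -9.2 kcal/mol, is higher than that for the 4-bromophenyl member, -10.7 kcal/mol. For the two members once more, the barrier in electronic energy above the reactant at its lowest located minimum at B3LYP-D3(BJ)/def2-SVP in the gas phase for the 4-bromophenyl member, 27.2 kcal/mol, is lower than that for the 2-fluorophenyl member, 29.7 kcal/mol.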